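What do these two molecules carry at their reacting atoms, and which atoms end up joined to which?

Look first at what sits on the reacting atoms in `[CH:1]#[N+:2][O-:9].N#CC[N:3]=[CH2:5]>>N#CC[N:3]1[CH:1]=[N:2][O:9][CH2:5]1`. As drawn, from left to right, this step is a 1,3-dipolar cycloaddition of a nitrile oxide to an imine.

The nitrile oxide on the left is a chain of three heavy atoms: C1, N2 and O9. C1 carries one hydrogen and no other group, and a triple bond joins it to N2. N2 bears a formal positive charge and O9 a formal negative charge, and O9 has N2 as its only neighbour.

The imine on the right has its double bond between N3 and C5. C5 is a methylene end with two hydrogens and no other substituent. N3 carries the one substituent of the molecule, a cyanomethyl group: a second methylene carbon that leads on to a cyano group. That cyano group stands one carbon away from N3, and it appears unaltered on the right of the arrow.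

Now read across the arrow. Two bonds form. C1-N3 forms between the carbon end of the nitrile oxide and the nitrogen of the imine. O9-C5 forms between the oxygen end of the nitrile oxide and the methylene end of the imine. C1-N2 drops to a double bond, and N3-C5 drops to a single bond. N2 and O9 carry formal charges on the left of the arrow and none on the right.

The product holds a new ring through N3, C1, N2, O9 and C5, with C1 still bearing its hydrogen, C5 its two hydrogens and N3 its cyanomethyl group.

B3LYP-D3(BJ)/def2-SVP, gas phase, for energies, geometries and harmonic frequencies alike; in this class two molecules meet at the saddle point, and both barriers count from the separated molecules. The energy that vibrations keep at absolute zero, the zero-point energy, differs between starting point and saddle point: that difference is added. This reaction's barrier: 8.4 kcal/mol in electronic energy, 10.0 kcal/mol with zero-point energy; the correction is +1.6 kcal/mol. 57 reactions of the class are counted: their median correction is +0.8 kcal/mol, and four of five run from +0.5 kcal/mol to +1.4 kcal/mol. Adding 0.8 kcal/mol to the electronic barrier of each of these reactions gave the one with zero-point energy to within 0.6 kcal/mol in at least four cases in five: the margin to keep. 8.4 kcal/mol plus 0.8 kcal/mol makes 9.2 kcal/mol; computed: 10.0 kcal/mol; the gap, 0.8 kcal/mol, lies outside the margin.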